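`O=C(C(F)(F)F)[C:9]#[N+:4][S-:7].CC[C:2]#[C:1]C(=O)OC`

C9-C2 forms and S7-C1 forms: these are the two new bonds of this reaction, and each joins one end of a three-atom chain to one end of a carbon-carbon triple bond. No bond breaks outright. C9-N4 and C2-C1, each a triple bond as drawn, remain in the product as bonds of a ring. The overall change is `O=C(C(F)(F)F)[C:9]#[N+:4][S-:7].CC[C:2]#[C:1]C(=O)OC>>CC[c:2]1[c:9](C(=O)C(F)(F)F)[n:4][s:7][c:1]1C(=O)OC`.

The three-atom chain belongs to `O=C(C(F)(F)F)[C:9]#[N+:4][S-:7]`, a nitrile sulfide. Its carbon C9 is triply bonded to N4, which carries a formal positive charge, and N4 is bonded to the terminal S7, which carries a formal negative charge. C9 also bears a trifluoroacetyl group: a ketone carbonyl attached directly to C9, with a trifluoromethyl group on the other side of that carbonyl. The carbon-carbon triple bond belongs to `CC[C:2]#[C:1]C(=O)OC`, an internal alkyne with a substituent on each end. C1 bears the methyl ester group, attached through its carbonyl carbon, and C2 bears an ethyl group.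

The product, `CC[c:2]1[c:9](C(=O)C(F)(F)F)[n:4][s:7][c:1]1C(=O)OC`, is an isothiazole, a five-membered ring of three carbons, one nitrogen and one sulfur. Its ring atoms run S7, N4, C9, C2, C1 in that order. The trifluoroacetyl group stays on C9, the ring carbon next to N4. The ethyl group stays on C2, between C9 and C1. The methyl ester group stays on C1, the ring carbon next to S7. Each ring carbon thus bears a substituent, while N4 and S7 bear none, and the formal charges of the nitrile sulfide are absent from the drawn product.

As drawn, this reaction is a 1,3-dipolar cycloaddition of a nitrile sulfide to an alkyne; a card of that class is counted over 39 such reactions that we have computed ourselves, each with a path that joins its two ends; all of them pair a nitrile sulfide with an internal alkyne, and vary in the group on the nitrile sulfide's carbon and in the group on the beta carbon of the alkynoate. At ωB97M-V/def2-TZVP//B3LYP-D3(BJ)/def2-SVP in the gas phase, all energies are electronic; a barrier counts from the separated molecules. On the card the middle eight tenths of the barriers run from 2.6 kcal/mol to 9.3 kcal/mol, around a median of 5.6 kcal/mol. With each member left out in turn, the median of the others misses its barrier by 2.5 kcal/mol on the mean and comes within two kcal/mol for 44% of them. This reaction's own estimate, made without it, is 5.5 kcal/mol. Computed for this reaction itself, the barrier is 7.3 kcal/mol. Against the card's middle eight tenths this barrier lies inside the span. The estimate came out 1.8 kcal/mol too low, a miss smaller than the card's mean error of 2.5 kcal/mol. At the saddle point, C9-C2 measures 2.30 Å to 2.51 Å in eight of ten of the card's reactions, 2.41 Å by the card's estimate and 2.50 Å in the calculation; S7-C1 measures 2.61 Å to 2.88 Å in eight of ten of the card's reactions, 2.71 Å by the card's estimate and 2.67 Å in the calculation. As judged by how far its bonds have changed, the saddle point is early.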